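Start with what hangs on the atoms that react. The nitrone `CC[N+:3](=[CH2:2])[O-:4]` has an ethyl group on N3, which carries the formal plus charge; O4, with the formal minus charge, is singly bonded to N3, and C2, at the other end of the double bond from N3, is a methylene carbon with two hydrogens. The imine `C/[N:5]=[CH:6]/CC(F)(F)F` has a methyl group on N5, and C6, at the other end of its double bond, carries one hydrogen and a trifluoroethyl group, whose methylene stands between C6 and the carbon with the three fluorines. The product as drawn is `CC[N:3]1[CH2:2][C@@H:6](CC(F)(F)F)[N:5](C)[O:4]1`.

The step drawn here, read from left to right, is a 1,3-dipolar cycloaddition of a nitrone to an imine. This way round is one of two ways in which these two partners could add; calculation alone does not settle which way such partners take in an experiment.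

The product side has two new bonds between the partners: C2-C6 forms, joining the methylene carbon of the nitrone to the imine carbon, and O4-N5 forms, joining the nitrone oxygen to the imine nitrogen. C2-N3 drops to a single bond, and C6-N5 drops to a single bond. The product ring has five atoms: N3, C2, C6, N5 and O4. Neither N3 nor O4 carries a formal charge in the product. C6 now holds four different groups, namely hydrogen, the trifluoroethyl group, C2 and N5, and the drawing gives it one fixed handedness.

One set of geometries, optimised at B3LYP-D3(BJ)/def2-SVP, serves both levels; electronic energies in the gas phase are used throughout; reaction energies are differences between the separate, relaxed molecules of the two sides. From B3LYP-D3(BJ)/def2-SVP to B3LYP-D3(BJ)/def2-TZVP this step's reaction energy goes from 0.8 kcal/mol to 8.2 kcal/mol, a shift of +7.4 kcal/mol. For this class (73 counted steps), the shift has its median at +7.7 kcal/mol; +6.9 kcal/mol to +9.6 kcal/mol holds eight of ten; not among those counted, this step lies inside that span. As to a further step of the class, the estimate of the reaction energy at B3LYP-D3(BJ)/def2-TZVP is the value at B3LYP-D3(BJ)/def2-SVP plus 7.7 kcal/mol, with a margin of 1.9 kcal/mol (how far that span reaches from its median); that margin is on the change of level alone. This step by the rule: 0.8 kcal/mol plus 7.7 kcal/mol comes to 8.5 kcal/mol, against 8.2 kcal/mol at B3LYP-D3(BJ)/def2-TZVP, 0.3 kcal/mol away, inside the margin. For steps of this kind the more reliable ωB97M-V/def2-TZVP puts the reaction energy about 11 kcal/mol lower than B3LYP-D3(BJ)/def2-TZVP does, which would make it about -3 kcal/mol for this step. Whether the step is uphill or downhill therefore depends on the level.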